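`C[C:5](=O)[CH2:7][N:9]=[O:4]`

Bonds to sort out. C5-N9 forms. C7-C5 breaks. That is the whole list of bonds made and lost as drawn.

I start from `C[C:5](=O)[CH2:7][N:9]=[O:4]`. C5 is the carbonyl carbon of the acetyl group. It is bonded to the methylene carbon C7. C7 carries the nitroso nitrogen N9, and N9 is double-bonded to O4. I end at `C[C:5](=O)[N+:9]([O-:4])=[CH2:7]`. Now the acetyl group hangs on N9. N9 has a formal positive charge, O4 a formal negative one, and C7 is a terminal methylene joined to N9 alone.

So the acetyl group moves from C7 to its neighbour N9. The two atoms it travels between are already bonded to each other. The drawn structures show the rest. N9-O4 drops to a single bond. C7-N9 rises to a double bond.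

What does the saddle point look like? C5 is leaving C7 and arriving at N9 while C7 and N9 stay joined. At the saddle point the reacting atoms C5, C7 and N9 form a ring of three atoms.

Now I need energies, and a convention to read them by. I fix it once: unless something else is named, an energy here is an electronic energy at B3LYP-D3(BJ)/def2-SVP in the gas phase, and a barrier is counted from the minimum at the reactant end of the path. The saddle point and the minima on both sides were optimised there. Every other level is a single point on those geometries.

How high is the climb? The calculation gives a barrier of 32.1 kcal/mol in electronic energy above the minimum at the reactant end of the path at B3LYP-D3(BJ)/def2-SVP in the gas phase. And where does the path end? The calculation gives a reaction energy of -10.6 kcal/mol in electronic energy between the minima at the two ends of the path at B3LYP-D3(BJ)/def2-SVP in the gas phase.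

How much does the number move when the level changes? I take the levels one by one.

I begin by switching off the dispersion term. The calculation then gives a barrier of 32.2 kcal/mol in electronic energy above the minimum at the reactant end of the path at B3LYP/def2-SVP//B3LYP-D3(BJ)/def2-SVP in the gas phase. As for the difference, at B3LYP-D3(BJ)/def2-SVP, in electronic energy, the D3(BJ) dispersion term moves the barrier, counted from the minimum at the reactant end of the path, by 0.1 kcal/mol, which counts as about the same. For the two ends of the path it gives a reaction energy of -10.7 kcal/mol in electronic energy between the minima at the two ends of the path at B3LYP/def2-SVP//B3LYP-D3(BJ)/def2-SVP in the gas phase.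

Next level. Here the calculation gives a barrier of 35.1 kcal/mol in electronic energy above the minimum at the reactant end of the path at M06-2X/def2-TZVP//B3LYP-D3(BJ)/def2-SVP in the gas phase. As for the shift, set against B3LYP-D3(BJ)/def2-SVP, M06-2X/def2-TZVP//B3LYP-D3(BJ)/def2-SVP raises the barrier, counted from the minimum at the reactant end of the path, by 3.0 kcal/mol, both in electronic energy in the gas phase. For the two ends it gives a reaction energy of -7.8 kcal/mol in electronic energy between the minima at the two ends of the path at M06-2X/def2-TZVP//B3LYP-D3(BJ)/def2-SVP in the gas phase.

One level remains. The calculation gives a barrier of 36.4 kcal/mol in electronic energy above the minimum at the reactant end of the path at ωB97M-V/def2-TZVP//B3LYP-D3(BJ)/def2-SVP in the gas phase. For the two ends it gives a reaction energy of -5.7 kcal/mol in electronic energy between the minima at the two ends of the path at ωB97M-V/def2-TZVP//B3LYP-D3(BJ)/def2-SVP in the gas phase. As for the shift, set against B3LYP-D3(BJ)/def2-SVP, ωB97M-V/def2-TZVP//B3LYP-D3(BJ)/def2-SVP raises the barrier, counted from the minimum at the reactant end of the path, by 4.3 kcal/mol, both in electronic energy in the gas phase.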